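Start with what you can read off the drawing, `C[C:2](=[O:6])[C@H:5](C(F)(F)F)[SiH:8](C)C>>C/[C:2]([O:6][SiH:8](C)C)=[CH:5]\C(F)(F)F`, and note which groups sit on or next to the reacting atoms. As drawn, from left to right, this step is a 1,3-shift of a silyl group from carbon to oxygen. What is the molecule on the left? It is a ketone: C2 carries a methyl group and a double bond to O6, and its third bond runs to C5. C5 carries one hydrogen, a trifluoromethyl group and the silicon atom Si8, so four different partners stand around it and the drawing gives it a defined configuration. Si8 bears one hydrogen and two methyl groups. And on the right? There stands a silyl enol ether: C2 carries the methyl group and O6, C5 carries its hydrogen and the trifluoromethyl group, and O6 links C2 to Si8. Which bonds are new and which are gone? Si8-O6 is the new bond, and Si8-C5 breaks, with silicon passing from C5 to O6. C5-C2 rises to a double bond, and C2-O6 drops to a single bond. One set of geometries, optimised at B3LYP-D3(BJ)/def2-SVP, serves both levels; electronic energies in the gas phase are used throughout; by reaction energy is meant the difference between the reactant and the product, each at its lowest located minimum. This step's reaction energy is -7.0 kcal/mol at B3LYP-D3(BJ)/def2-SVP and -9.4 kcal/mol at ωB97M-V/def2-TZVP; the shift is -2.4 kcal/mol. Over 203 counted steps of this class, the shift has its median at -1.8 kcal/mol; -2.6 kcal/mol to -0.4 kcal/mol holds eight of ten; this step, one of those counted, lies inside that span. For a further step in this class, take 1.8 kcal/mol off its reaction energy at B3LYP-D3(BJ)/def2-SVP to estimate the one at ωB97M-V/def2-TZVP, with a margin of 1.4 kcal/mol, that span's farthest reach from its median; what the margin covers is the shift's spread among the counted steps, not the error of either level. Worked on this step, -7.0 kcal/mol less 1.8 kcal/mol makes -8.8 kcal/mol; at ωB97M-V/def2-TZVP the calculation gives -9.4 kcal/mol; the difference, 0.6 kcal/mol, is inside the margin.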